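Let us start with what the forecaster had in front of it. It could see the structures, the bonds that change, the level and the medium; it could see no number of the calculation. You get the same view, so here is the step: `C/[C:5](=[CH:8]\CCCC[CH:3]=[CH2:9])[CH:2]=[CH2:6]>>C[C:5]1=[CH:2][CH2:6][CH2:9][C@@H:3]2CCCC[C@H:8]21`.

As drawn, from left to right, this step is an intramolecular Diels-Alder reaction.

Read the left side with me. C6 is double-bonded to C2, C2 is joined to C5, and C5 is double-bonded to C8. C5 also carries a methyl group. From C8 a chain of four methylene carbons runs to C3, and C3 is double-bonded to the end carbon C9. What has to change? Two bonds form, C8-C3 and C6-C9. C5-C2 gains double-bond character. C8-C5 drops to a single bond, C2-C6 drops to a single bond, and C3-C9 drops to a single bond. Now count the ring atoms on the right side. C5, C2, C6, C9, C3 and C8 make up a six-membered ring, and C8, the four methylene carbons and C3 make up another six-membered ring.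

What barrier should you expect from that view? The forecaster reasoned that neither partner carries an activating polar group. It expected the methyl group on C5 to help a little. It also expected the transition state to pay for folding the four-carbon unit and coiling the tether into a ring. From these points the forecaster inferred a value for the barrier.

And the two forming bonds? The forecaster reasoned that C6 and C9 are both unsubstituted terminal carbons, and it expected C6-C9 to be the more advanced bond. C8-C3 should be clearly longer, since C8 and C3 each carry a chain and C8 stands next to the methyl-bearing C5. The forecaster expected both distances to stay apart from product bond lengths, and it concluded that the transition state would be central.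

Now for the calculation, starting with its terms. Energies are given in electronic energy at ωB97M-V/def2-TZVP//B3LYP-D3(BJ)/def2-SVP in the gas phase and a barrier is counted from the reactant at its lowest located minimum, unless something else is named. By bond order is meant the Wiberg bond order in the IAO basis, by charge the IAO charge, at B3LYP-D3(BJ)/def2-SVP.

How high is the climb? The calculation gives a barrier that comes to 26.0 kcal/mol in electronic energy above the reactant at its lowest located minimum at ωB97M-V/def2-TZVP//B3LYP-D3(BJ)/def2-SVP in the gas phase. The blind forecast of 28.0 kcal/mol for the barrier in electronic energy above the reactant at its lowest located minimum at ωB97M-V/def2-TZVP//B3LYP-D3(BJ)/def2-SVP in the gas phase lies 2.0 kcal/mol over the calculated value and counts as a hit. The whole step comes with a -39.1 kcal/mol reaction energy in electronic energy between the reactant and the product, each at its lowest located minimum at ωB97M-V/def2-TZVP//B3LYP-D3(BJ)/def2-SVP in the gas phase.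

Now look at the saddle point itself. The two rings meet at C8-C3, and the ring fusion is trans. How close have the two partners come? The optimised structure has C8-C3 at 2.31 Å at the transition state, against C8-C3 at 1.55 Å at the product end of the path. The blind forecast of 2.38 Å for C8-C3 at the transition state is 0.07 Å longer than the calculated value and counts as a hit. The other new bond appears as C6-C9 at 2.26 Å, against C6-C9 at 1.54 Å at the product end of the path. The blind forecast of 2.18 Å for C6-C9 at the transition state is 0.08 Å shorter than the calculated value and counts as a hit.

What do the bond orders say of the new bonds? The bond order of C8-C3 at the transition state, 0.31, and that of C6-C9, 0.35, are about the same. And the old framework? Along the four-carbon unit you find C5-C2 with a bond order of 1.33 at the transition state, C8-C5 with a bond order of 1.49 and C2-C6 with a bond order of 1.54. The terminal alkene stands as C3-C9 with a bond order of 1.56. Turn to the charges on the two end carbons: the computed pair for the first is -0.29 e on C6 at the reactant end of the path and -0.26 e on C6 at the transition state, and for its partner -0.30 e on C9 at the reactant end of the path and -0.28 e on C9 at the transition state.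

How does the path run? Along the path the bonds change in one stage. And where on it does the saddle point stand? C8-C3 stands at 32% of its change in bond order at the transition state, and C6-C9 stands at 35% of its change in bond order. On average the two forming bonds stand at 34% of their change in bond order. The blind forecast that the transition state would be central does not hold: the transition state is early.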